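`CS[C:10]1=[C:3](C)[C@H:9]2[C:7](=O)[O:11][C@@H:5]1[CH:1]=[CH:2]2`

A methylthio group sits on C10 and a methyl group on C3, the two carbons of one double bond, in the reaction `CS[C:10]1=[C:3](C)[C@H:9]2[C:7](=O)[O:11][C@@H:5]1[CH:1]=[CH:2]2>>O=[C:7]=[O:11].CS[c:10]1[cH:5][cH:1][cH:2][cH:9][c:3]1C`. As drawn, from left to right, this step is a retro-Diels-Alder loss of carbon dioxide from the bicyclic adduct of a 2-pyrone and an alkyne. The single molecule on the left is a bicyclic ester. Its six-membered carbocycle holds two carbon-carbon double bonds, and a two-atom ester bridge spans that ring between opposite corners. The bridge consists of the carbonyl carbon C7 and the ester oxygen O11; C7 is attached to the bridgehead C9, and O11 to the bridgehead C5. Each bridgehead carries one hydrogen. C9 stands next to the methyl-bearing C3, and C5 next to C10, the carbon with the sulfur substituent. The second double bond of the ring is C2-C1. On the right stand two molecules: carbon dioxide, which holds C7 and O11, and the disubstituted benzene ring formed by the six carbons of the old carbocycle. C9-C7 and C5-O11 break. The product side has no new bond between atoms that were unbonded in the reactant. O11-C7 rises to a double bond. C9-C2, C9-C3, C1-C5 and C5-C10, single in the reactant, gain double-bond character as bonds of the benzene ring, and C2-C1 and C3-C10, double in the reactant, become bonds of that same ring. A single level serves throughout, B3LYP-D3(BJ)/def2-SVP in the gas phase, for geometries and harmonic frequencies too; throughout this class one molecule becomes two; a reaction energy here is the product side's energy less the reactant side's, taken between the separate, relaxed molecules of the two sides; 298.15 K, every species an ideal gas at 1 atm. A correction of -13.0 kcal/mol leads from this step's reaction energy of -45.3 kcal/mol in electronic energy to -58.3 kcal/mol in free energy. The entropy term alone comes to -11.9 kcal/mol: two molecules move and turn freely where one did, and what was vibration is now free motion; zero-point energy and thermal enthalpy make up the other -1.1 kcal/mol of the correction. Leaving the class aside and counting all 8,144 computed steps in which one molecule becomes two, none larger than 24 non-hydrogen atoms, the median correction is -15.1 kcal/mol, four in five from -17.1 kcal/mol to -13.3 kcal/mol; a step of an unknown class can go by this: take 15.1 kcal/mol off its electronic reaction energy, give or take 2.0 kcal/mol. The margin is too narrow for some kinds of splitting, though, which take off about 18 kcal/mol. For the 367 steps counted in this class alone the correction has a median of -13.5 kcal/mol and spans -14.4 kcal/mol to -12.9 kcal/mol in four cases of five; this step's own correction lies inside that range. Knowing the class sharpens the estimate: take 13.5 kcal/mol off the electronic reaction energy of a further step to reach the one in free energy, margin 0.9 kcal/mol, that range's farthest reach from its median; such a margin covers the correction alone and says nothing of how accurate either reaction energy is. For this step the count of molecules alone leads to -60.4 kcal/mol, the calculation to -58.3 kcal/mol: a gap of 2.1 kcal/mol, outside the count's margin of 2.0 kcal/mol. With the class's median instead, -45.3 kcal/mol less 13.5 kcal/mol makes -58.8 kcal/mol, 0.5 kcal/mol away from the computed -58.3 kcal/mol, inside the class's margin of 0.9 kcal/mol; on this step the class's rule is the closer of the two.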